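Look at what sits on the reacting atoms in `Cc1ccc([N:8]=[N+:3]=[N-:1])cc1.C[C:7]#[CH:9]>>Cc1ccc(-[n:8]2[n:3][n:1][c:7](C)[cH:9]2)cc1`. N8 carries a benzene ring with a methyl group at the opposite ring position, N3 stands in the middle of the nitrogen chain, and N1 is its bare end. On the other partner, C7 carries a methyl group and C9 carries one hydrogen. Which bonds must form? N8-C9 and N1-C7 are the two new bonds. The product holds a five-membered ring of three nitrogens and two carbons. As drawn, from left to right, this step is a 1,3-dipolar cycloaddition of an azide to an alkyne.

What should you expect for the climb? The forecaster reasoned that the ring on N8 would have a small effect on the barrier. It reasoned that the alkyne would offer no conjugating acceptor. The forecaster judged neither partner to be strongly polarized and expected a large orbital gap to raise the barrier. Bending the azide and the alkyne should cost energy as well. And the energy of the whole step? The forecaster reasoned that two new sigma bonds and an aromatic ring would replace pi bonds of both partners. It expected stronger ring bonds in place of the weak nitrogen-nitrogen pi bonding of the azide. The step should then be exothermic.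

Before any number, one convention: unless something else is named, barriers are counted from the separated molecules and given in electronic energy, in the gas phase, at ωB97M-V/def2-TZVP//B3LYP-D3(BJ)/def2-SVP. How high is the barrier, then? The calculation arrives at a 21.1 kcal/mol barrier in electronic energy above the separated molecules at ωB97M-V/def2-TZVP//B3LYP-D3(BJ)/def2-SVP in the gas phase. On its height, the blind forecast of 27.0 kcal/mol for the barrier in electronic energy above the separated molecules at ωB97M-V/def2-TZVP//B3LYP-D3(BJ)/def2-SVP in the gas phase lies 5.9 kcal/mol over the calculated value.

From where do you count? The partners also form a complex at the reactant end of the path, and that minimum gives a 24.5 kcal/mol barrier in electronic energy above the complex of the two partners at ωB97M-V/def2-TZVP//B3LYP-D3(BJ)/def2-SVP in the gas phase. The level of the geometries offers a second view of those two zeros. Counted from the complex of the two partners the barrier in electronic energy at B3LYP-D3(BJ)/def2-SVP in the gas phase is 4.9 kcal/mol higher than counted from the separated molecules. The depth of the complex is no sharp number here: in a double-zeta basis close partners borrow each other's basis functions, and that lowers both the complex and the transition state by a few kcal/mol against the separated molecules.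

What happens if you keep the structures and change the level? Here are the values side by side: with the saddle point and the minima on both sides kept as optimised at B3LYP-D3(BJ)/def2-SVP, the barrier in electronic energy above the separated molecules in the gas phase comes to 15.3 kcal/mol at B3LYP-D3(BJ)/def2-SVP, 13.8 kcal/mol at B3LYP-D3(BJ)/6-31G(d), 18.6 kcal/mol at B3LYP-D3(BJ)/def2-TZVP, 17.9 kcal/mol at PBE0-D3(BJ)/def2-TZVP and 21.1 kcal/mol at ωB97M-V/def2-TZVP. Now take each move on its own. For the smaller basis set, from B3LYP-D3(BJ)/def2-SVP to B3LYP-D3(BJ)/6-31G(d)//B3LYP-D3(BJ)/def2-SVP the barrier, counted from the separated molecules, falls by 1.5 kcal/mol; both barriers are in electronic energy in the gas phase. Next, from B3LYP-D3(BJ)/def2-SVP to B3LYP-D3(BJ)/def2-TZVP//B3LYP-D3(BJ)/def2-SVP the barrier, counted from the separated molecules, rises by 3.3 kcal/mol; both barriers are in electronic energy in the gas phase. With a change of functional and basis set, from B3LYP-D3(BJ)/def2-SVP to PBE0-D3(BJ)/def2-TZVP//B3LYP-D3(BJ)/def2-SVP the barrier, counted from the separated molecules, rises by 2.6 kcal/mol; both barriers are in electronic energy in the gas phase.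

And the medium? For acetonitrile, at B3LYP-D3(BJ)/def2-SVP, in electronic energy, a conductor-like polarizable continuum model of acetonitrile in place of the gas phase raises the barrier, counted from the separated molecules, by 1.9 kcal/mol. The second model of that solvent tells you this: at B3LYP-D3(BJ)/def2-SVP, in electronic energy, the SMD (solvation model based on density) continuum model of acetonitrile in place of the gas phase moves the barrier, counted from the separated molecules, by 0.8 kcal/mol: the two values count as about the same. Toluene comes next: at B3LYP-D3(BJ)/def2-SVP, in electronic energy, a conductor-like polarizable continuum model of toluene in place of the gas phase raises the barrier, counted from the separated molecules, by 1.1 kcal/mol. With the other model, at B3LYP-D3(BJ)/def2-SVP, in electronic energy, the SMD (solvation model based on density) continuum model of toluene in place of the gas phase moves the barrier, counted from the separated molecules, by 0.1 kcal/mol: the two values count as about the same.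

Where does the step lead? The calculation yields a reaction energy that comes to -71.2 kcal/mol in electronic energy between the separate, relaxed molecules of the two sides at ωB97M-V/def2-TZVP//B3LYP-D3(BJ)/def2-SVP in the gas phase. The blind forecast of -62.0 kcal/mol for the reaction energy in electronic energy between the separate, relaxed molecules of the two sides at ωB97M-V/def2-TZVP//B3LYP-D3(BJ)/def2-SVP in the gas phase lies 9.2 kcal/mol over the calculated value. The path has a reaction energy that comes to -67.7 kcal/mol in electronic energy between the minima at the two ends of the path at ωB97M-V/def2-TZVP//B3LYP-D3(BJ)/def2-SVP in the gas phase. It also has a reaction energy that comes to -65.4 kcal/mol in electronic energy between the minima at the two ends of the path at B3LYP-D3(BJ)/def2-SVP in the gas phase.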